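Look at the groups on the reacting carbons in `Cl/[CH:6]=[CH:4]/[CH:2]=[CH2:9].N#C[C:8]#[C:1]C#N>>N#C[C:8]1=[C:1](C#N)[C@H:6](Cl)[CH:4]=[CH:2][CH2:9]1`. In the diene `[CH2:9]=[CH:2]/[CH:4]=[CH:6]/Cl`, the two ends are C6 and C9: C6 carries a chlorine and one hydrogen, and C9 is a methylene end with two hydrogens. In the alkyne `N#C[C:8]#[C:1]C#N`, the reacting carbons are C8 and C1, and each carries one cyano group and nothing else. Swap C8 and C1 and the alkyne is the same molecule as drawn, whereas the diene ends C6 and C9 are two different carbons. As drawn, from left to right, this step is a Diels-Alder reaction with an alkyne as the dienophile.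

Two new carbon-carbon bonds are needed, one at each end of the diene. C9-C8 forms at the methylene end, and C6-C1 forms at the end with the chlorine. Within the diene, C9-C2 drops to a single bond and C4-C6 drops to a single bond, while C2-C4, drawn single in the diene, rises to a double bond. In the alkyne, C8-C1 is drawn as a triple bond and becomes a double bond. No atom leaves either molecule. At the saddle point, the reacting atoms form a ring of six atoms.

The product `N#C[C:8]1=[C:1](C#N)[C@H:6](Cl)[CH:4]=[CH:2][CH2:9]1` is a six-membered carbon ring with two ring double bonds, C8-C1 and C2-C4. C8 and C1 each keep their cyano group on the ring double bond. C9 is now a ring methylene, and C6 is a ring carbon bearing chlorine and hydrogen, drawn as a stereocentre.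

Electronic energies in the gas phase, barriers from the separated molecules; both levels on geometries from B3LYP-D3(BJ)/def2-SVP. From M06-2X/def2-TZVP to ωB97M-V/def2-TZVP this step's barrier goes from 16.7 kcal/mol to 17.1 kcal/mol: by +0.4 kcal/mol. Eight of ten of the 78 steps of its class computed alike show a move between -0.5 kcal/mol and +0.7 kcal/mol, with a median of +0.1 kcal/mol: this step lies inside that span. A small median move, +0.1 kcal/mol: what counts on a next step of this class computed alike is the allowance, 0.6 kcal/mol around the barrier at M06-2X/def2-TZVP with the median added: it held in eight of ten or more of these steps. On this step itself 16.7 kcal/mol with the median added gives 16.8 kcal/mol, 0.3 kcal/mol from the 17.1 kcal/mol at ωB97M-V/def2-TZVP: within that allowance; without the median added the miss is 0.4 kcal/mol; this step is itself among the 78 steps counted.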